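The question is which bonds change, how far they have come at the transition state and how high the barrier is in the step `COC(=O)[N-:7]/[N+:2](C)=[N:6]/C.C1C[CH:3]=[CH:5]O1>>COC(=O)[N:7]1[N:2](C)[N:6](C)[C@H:5]2OCC[C@@H:3]12`.

N7 carries the methoxycarbonyl group, while N2 and N6 each carry a methyl group. Across the double bond of the alkene, C5 is bonded to the ring oxygen and C3 to a ring methylene. As drawn, from left to right, this step is a 1,3-dipolar cycloaddition of an azimine to an alkene. Partner A is `C/[N:6]=[N+:2](\C)[N-:7]C(=O)OC`, which bears N2, N6 and N7, and partner B is `[CH:3]1=[CH:5]OCC1`, which bears C3 and C5. Two bonds form, N6-C5 and N7-C3, so a new ring closes. N6-N2 drops to a single bond, and C5-C3 drops to a single bond. By bond order is meant the Wiberg bond order in the IAO basis, by charge the IAO charge, at B3LYP-D3(BJ)/def2-SVP.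

The forecaster reasoned that the ring oxygen donates into the double bond, which would make C3 the nucleophilic end and let C5 stabilise positive charge. The forecaster thought that the group on N7 withdraws density from it, and it judged N6 to be comparatively electron-rich, a judgement that is probably mistaken, since that group stabilises the negative charge on N7 and should leave N6 the more electrophilic end. From its premise, the forecaster took N7 for the electrophilic end and reasoned that nucleophilic C3 should reach toward it. The forecaster concluded that N7-C3 would be further along than N6-C5 at the transition state, and that N6-C5 would lag because C5 could carry positive charge until the second bond closes. The forecaster expected a clear difference in length, with N7-C3 the shorter bond. For the barrier, the forecaster reasoned that a charge-separated dipole and an electron-rich alkene should favour the step, and that the dipole should have to pay for bending.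

The optimised structure of the saddle point has lengths of 2.13 Å for N6-C5 and 2.11 Å for N7-C3 at the transition state. For N6-C5, the forecast of 2.45 Å for N6-C5 came out 0.32 Å too long. The forecast of 2.05 Å for N7-C3 came out 0.06 Å too short, which counts as a hit. As to the sequence, the blind forecast that N7-C3 would be further along than N6-C5 at the transition state does not hold: N7-C3 and N6-C5 are about equally far along at the transition state. The bond order of N6-C5 at the transition state, 0.37, and that of N7-C3, 0.36, are about the same. The two forming bonds have made 37% of their change in bond order on average at the transition state. The two drawn double bonds carry a bond order of 1.29 for N6-N2 and a bond order of 1.40 for C5-C3. Along the path N7-C3 and N6-C5 change together, and along the path the bonds change in one stage. The saddle point is early.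

Which partner gives electrons? Partner B has given up 0.13 e of charge at the transition state. The gap from the HOMO of partner B to the LUMO of partner A at B3LYP-D3(BJ)/def2-SVP, 3.8 eV, is smaller than the gap from the HOMO of partner A to the LUMO of partner B at B3LYP-D3(BJ)/def2-SVP, 7.3 eV.

How high is the barrier? Energies are given in electronic energy at ωB97M-V/def2-TZVP//B3LYP-D3(BJ)/def2-SVP in the gas phase, unless something else is named, and a barrier is counted from the separated molecules. The path computed for this step runs through the endo saddle point. The calculation arrives at a barrier of 13.4 kcal/mol in electronic energy above the separated molecules at ωB97M-V/def2-TZVP//B3LYP-D3(BJ)/def2-SVP in the gas phase. The blind forecast of 14.0 kcal/mol for the barrier in electronic energy above the separated molecules at ωB97M-V/def2-TZVP//B3LYP-D3(BJ)/def2-SVP in the gas phase came out 0.6 kcal/mol too high, which counts as a hit.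

What does it cost to bend each partner into shape? The electronic distortion energy of partner A at B3LYP-D3(BJ)/def2-SVP in the gas phase, 9.1 kcal/mol, and that of partner B, 9.6 kcal/mol, are about the same. The 9.1 kcal/mol of electronic energy to distort partner A, the 9.6 kcal/mol of electronic energy to distort partner B and the electronic interaction energy of -14.7 kcal/mol between them add up to the barrier of 4.0 kcal/mol in electronic energy above the separated molecules at B3LYP-D3(BJ)/def2-SVP in the gas phase.

Where does the step end? The two sides are linked by a reaction energy in electronic energy between the separate, relaxed molecules of the two sides at ωB97M-V/def2-TZVP//B3LYP-D3(BJ)/def2-SVP in the gas phase that comes to -50.0 kcal/mol.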